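How does this diazo compound join the alkyne, and how high is the barrier on the way?

Let us take it slowly and start at the reactant end of the path, with the two molecules as drawn: the diazo compound `C[C:2](C)=[N+:1]=[N-:3]` and the alkyne `CC(=O)N(C)C[C:7]#[CH:6]`. Written out, the whole step is `C[C:2](C)=[N+:1]=[N-:3].CC(=O)N(C)C[C:7]#[CH:6]>>CC(=O)N(C)C[C:7]1=[CH:6][N:3]=[N:1][C:2]1(C)C`. The step drawn here, read from left to right, is a 1,3-dipolar cycloaddition of a diazo compound to an alkyne.

Begin with the diazo compound. C2 carries two methyl groups and is double-bonded to N1, N1 is double-bonded to the end nitrogen N3, and the drawing puts a formal plus charge on N1 and a formal minus charge on N3. Now the alkyne. C6 is the end carbon and carries a hydrogen, C7 is triple-bonded to it, and a methylene group joins C7 to the amide nitrogen. The amide group is drawn alike on both sides.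

Then compare the right-hand side. The drawn product has a five-membered ring. Going round it we meet C2, N1, N3, C6 and C7, and back to C2. Two bonds form: C2-C7 closes one side of that ring and N3-C6 the other. C2-N1 drops to a single bond, and C7-C6 goes from a triple bond on the left to a double bond on the right. The formal charges are gone on the right.

That much the drawing gives. For heights and distances we turn to the calculation, and two conventions come with it. The setting, unless another is named: electronic energy, B3LYP-D3(BJ)/def2-SVP, the gas phase, with a barrier measured from the complex of the two partners. By bond order is meant the Wiberg bond order in the IAO basis, by charge the IAO charge.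

Now walk along the path and watch the pairs C2 and C7, N3 and C6: the point at 4% of the stretch of the path in which the bonds change has an electronic energy at B3LYP-D3(BJ)/def2-SVP in the gas phase of 8.6 kcal/mol above the complex of the two partners, with 2.68 Å for C2-C7 (bond order 0.07), 2.57 Å for N3-C6 (0.07).

How high is the barrier? The calculation finds a barrier of 15.1 kcal/mol at B3LYP-D3(BJ)/def2-SVP in the gas phase, in electronic energy, above the complex of the two partners. Beside it stands a barrier of 16.5 kcal/mol at ωB97M-V/def2-TZVP//B3LYP-D3(BJ)/def2-SVP in the gas phase, in electronic energy, above the complex of the two partners.

Where does the transition state lie? 32% of the stretch of the path in which the bonds change lies before the transition state. How far have the two forming bonds changed at that point? At the transition state the two forming bonds stand, on average, at 25% of their change in bond order; under 40% counts as early and over 60% as late, so it is early; the per cent of the stretch measures something else, the place on the way. The path has a single stage.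

Turn again to C2-C7 and N3-C6: the point at 73% of the stretch of the path in which the bonds change has an electronic energy at B3LYP-D3(BJ)/def2-SVP in the gas phase of 14.0 kcal/mol below the complex of the two partners, with 1.83 Å for C2-C7 (bond order 0.81), 1.85 Å for N3-C6 (0.77). At 73% of that stretch the path is not yet at its end: the energy there lies 37.8 kcal/mol above the minimum at the product end of the path. The step has a reaction energy of -51.8 kcal/mol at B3LYP-D3(BJ)/def2-SVP in the gas phase, in electronic energy, between the minima at the two ends of the path.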